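`COC(=O)C[C:6]#[N+:5][N-:1][C:8](OC)=[O:2]`

The question is which bonds have to be made and broken, beginning with C6-O2, on the way from left to right in `COC(=O)C[C:6]#[N+:5][N-:1][C:8](OC)=[O:2]>>COC(=O)C[c:6]1[n:5][n:1][c:8](OC)[o:2]1`. The step drawn here, read from left to right, is a ring closure of an N-acyl nitrile imine to a 1,3,4-oxadiazole. The ring closes through the carbonyl oxygen of the alkoxycarbonyl group on nitrogen, not through that group's alkoxy oxygen. C6-O2 is the one new bond on the product side, and it joins the two ends of the reacting chain. No link between two atoms is lost outright; what is given up is multiple-bond character. C8-O2, a double bond on the left, drops to a single bond. N1-C8, a single bond on the left, rises to a double bond. C6-N5 is drawn triple on the left and double on the right, once the ring is written with localised double bonds. The reactant is an open-chain molecule with a formal positive charge on N5 and a formal negative charge on N1. The product is a neutral five-membered ring with two adjacent nitrogen atoms and one oxygen atom. In that ring O2 stands between C6 and C8. At C6 sits a methylene group that carries a methyl ester, and C6 has two neighbours on the left and three on the right. At C8 sits a methoxy group. Reaction energies are differences between the reactant and the product, each at its lowest located minimum; the two levels differ in how the energy is computed, not in the structures: the geometries are those of B3LYP-D3(BJ)/def2-SVP; electronic energies in the gas phase are used throughout. From B3LYP-D3(BJ)/def2-SVP to B3LYP-D3(BJ)/def2-TZVP this step's reaction energy goes from -23.4 kcal/mol to -22.5 kcal/mol, a shift of +0.9 kcal/mol. Among the 134 steps counted for this class, the shift has a median of +0.9 kcal/mol, eight of ten from +0.1 kcal/mol to +1.4 kcal/mol; this step, one of those counted, lies inside that span. As to a further step of the class, its reaction energy at B3LYP-D3(BJ)/def2-SVP plus 0.9 kcal/mol stands for the one at B3LYP-D3(BJ)/def2-TZVP, allowing 0.8 kcal/mol, as far as that span reaches from the median; that margin is on the change of level alone. Worked on this step, -23.4 kcal/mol plus 0.9 kcal/mol makes -22.5 kcal/mol: the value at B3LYP-D3(BJ)/def2-TZVP, to the tenth. On the same geometries the more reliable ωB97M-V/def2-TZVP gives this step a reaction energy of -32.1 kcal/mol.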